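How high is the barrier for this ring opening, given that one saddle point can be quoted as several different numbers?

Look first at the groups around the reacting atoms in `C[C:3]1(C)[CH:4]=[C:9](c2cc(F)cc(F)c2)[CH:6]=[CH:7][S:1]1>>C[C:3](C)=[CH:4]/[C:9](c1cc(F)cc(F)c1)=[CH:6]\[CH:7]=[S:1]`. The six ring atoms are S1, C3, C4, C9, C6 and C7. C3 carries two methyl groups and is bonded to S1. C4, next to C3, bears one hydrogen, C9 carries the difluorophenyl group, and C7, on the other side of S1, bears one hydrogen.

As drawn, from left to right, this step is a six-electron ring opening of a 2H-thiopyran, in which the bond from sulfur to the saturated ring carbon breaks, to an open-chain thiocarbonyl compound with a cis middle double bond.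

As drawn, S1-C3 breaks, while C3-C4, C9-C6 and S1-C7 each rise to a double bond, and C4-C9 and C6-C7 each drop to a single bond.

What should that cost? The forecaster reasoned, mistakenly, that a carbon-sulfur double bond was much weaker than the single bond it replaced; the double bond is stronger overall, and only its π component is weak. It reasoned, also mistakenly, that the open form gave up the cyclic conjugation of the ring, which has none because C3 is saturated. The forecaster concluded that the product should lie above the reactant. The forecaster judged that the barrier should be that of a typical pericyclic ring opening of a six-membered heterocycle. The two methyl groups and the conjugating aryl group were expected to lower it a little.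

Numbers need a convention: unless something else is named, an energy here is an electronic energy at ωB97M-V/def2-TZVP on geometries from B3LYP-D3(BJ)/def2-SVP in the gas phase and a barrier is counted from the reactant at its lowest located minimum. For the bare electronic energy, the calculation gives a 30.2 kcal/mol barrier above the reactant at its lowest located minimum, in electronic energy at ωB97M-V/def2-TZVP//B3LYP-D3(BJ)/def2-SVP in the gas phase. The blind forecast of 27.0 kcal/mol for the barrier in electronic energy above the reactant at its lowest located minimum at ωB97M-V/def2-TZVP//B3LYP-D3(BJ)/def2-SVP in the gas phase proved 3.2 kcal/mol too low.

Now walk through the kinds of energy. Zero-point energy is the energy of vibration that a molecule retains even in its lowest vibrational state. With that term included, the climb comes out as a 28.8 kcal/mol barrier above the reactant at its lowest located minimum, in electronic energy with zero-point energy at ωB97M-V/def2-TZVP//B3LYP-D3(BJ)/def2-SVP in the gas phase. Enthalpy gives a 28.9 kcal/mol barrier above the reactant at its lowest located minimum, in enthalpy at ωB97M-V/def2-TZVP//B3LYP-D3(BJ)/def2-SVP in the gas phase. Free energy comes next, with a 28.6 kcal/mol barrier above the reactant at its lowest located minimum, in free energy (harmonic, 1 M) at ωB97M-V/def2-TZVP//B3LYP-D3(BJ)/def2-SVP in the gas phase. Treating the low modes after Grimme gives a 28.6 kcal/mol barrier above the reactant at its lowest located minimum, in free energy (low modes after Grimme, 1 M) at ωB97M-V/def2-TZVP//B3LYP-D3(BJ)/def2-SVP in the gas phase.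

Now keep the structures and change the level. Keeping the structures of the saddle point and of the minima on both sides as B3LYP-D3(BJ)/def2-SVP gave them, the barrier in electronic energy above the reactant at its lowest located minimum in the gas phase is 21.6 kcal/mol at B3LYP-D3(BJ)/def2-SVP, 28.8 kcal/mol at M06-2X/def2-TZVP, 26.6 kcal/mol at PBE0-D3(BJ)/def2-TZVP and 30.2 kcal/mol at ωB97M-V/def2-TZVP.

Continuum solvent models come last. At B3LYP-D3(BJ)/def2-SVP, in electronic energy, the SMD (solvation model based on density) continuum model of acetonitrile in place of the gas phase moves the barrier, counted from the reactant at its lowest located minimum, by 0.4 kcal/mol: the two values count as about the same. At B3LYP-D3(BJ)/def2-SVP, in electronic energy, the SMD (solvation model based on density) continuum model of toluene in place of the gas phase moves the barrier, counted from the reactant at its lowest located minimum, by 0.3 kcal/mol: the two values count as about the same.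

Where does the step lead? The step has an 18.0 kcal/mol reaction energy between the reactant and the product, each at its lowest located minimum, in electronic energy at ωB97M-V/def2-TZVP//B3LYP-D3(BJ)/def2-SVP in the gas phase. The blind forecast of 12.0 kcal/mol for the reaction energy in electronic energy between the reactant and the product, each at its lowest located minimum at ωB97M-V/def2-TZVP//B3LYP-D3(BJ)/def2-SVP in the gas phase proved 6.0 kcal/mol too low. The path has a 23.3 kcal/mol reaction energy between the minima at the two ends of the path, in electronic energy at ωB97M-V/def2-TZVP//B3LYP-D3(BJ)/def2-SVP in the gas phase.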